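Two molecules stand at the start of both paths: the azide `COC(=O)C[N:1]=[N+:6]=[N-:8]` and vinyl acetate, `CC(=O)O[CH:3]=[CH2:2]`. In the azide, N1 carries the methylene group that links it to the methyl ester, N6 stands in the middle of the nitrogen chain, and N8 is the terminal nitrogen with nothing further attached. In the alkene, C3 bears the acetoxy group and C2 is the methylene end. The names of the paths come from these positions: the substituted carbon is C3, the substituted nitrogen is N1, and the terminal nitrogen is N8.

Each end of the nitrogen chain has to bond to one carbon of the alkene, and there are two ways to pair them. On the substituted carbon at substituted nitrogen path, `COC(=O)C[N:1]=[N+:6]=[N-:8].CC(=O)O[CH:3]=[CH2:2]>>COC(=O)C[N:1]1[N:6]=[N:8][CH2:2][C@@H:3]1OC(C)=O`, the new bonds are N1-C3 and N8-C2. On the substituted carbon at terminal nitrogen path, `COC(=O)C[N:1]=[N+:6]=[N-:8].CC(=O)O[CH:3]=[CH2:2]>>COC(=O)C[N:1]1[N:6]=[N:8][C@H:3](OC(C)=O)[CH2:2]1`, the new bonds are N1-C2 and N8-C3. On both paths N1-N6 drops to a single bond, as does the carbon-carbon double bond of the alkene. Each product holds a five-membered ring of three nitrogens and two carbons, and the products differ in the neighbour of the acetoxy-bearing carbon: N1 in `COC(=O)C[N:1]1[N:6]=[N:8][CH2:2][C@@H:3]1OC(C)=O`, N8 in `COC(=O)CN1C[C@@H](OC(C)=O)N=N1`.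

The drawings name the bonds to follow and leave the rest open. How far has each new bond come at each transition state? How high is the barrier on each path? Which path has the lower one, and what separates the two saddle points?

Progress along a bond can be read from its bond order, and by bond order is meant the Wiberg bond order in the IAO basis, at B3LYP-D3(BJ)/def2-SVP. Take the substituted carbon at substituted nitrogen path. The reacting atoms form a ring of five atoms at its transition state, and the optimised structure has lengths of 2.18 Å for N1-C3 and 2.08 Å for N8-C2 at the transition state of the substituted carbon at substituted nitrogen path. On the progress of these bonds, N1-C3 stands at 29% of its change in bond order, and N8-C2 stands at 40% of its change in bond order.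

Now the substituted carbon at terminal nitrogen path, where the reacting atoms again form a ring of five atoms. Its saddle point shows lengths of 2.07 Å for N1-C2 and 2.17 Å for N8-C3 at the transition state of the substituted carbon at terminal nitrogen path. In terms of progress, N1-C2 stands at 40% of its change in bond order, and N8-C3 stands at 36% of its change in bond order.

With both structures in view, the question of height comes next, and what follows is electronic energy at ωB97M-V/def2-TZVP on geometries from B3LYP-D3(BJ)/def2-SVP in the gas phase, with each barrier counted from the separated molecules, wherever nothing else is named. Setting the two paths side by side, the calculation finds that going from the substituted carbon at substituted nitrogen path to the substituted carbon at terminal nitrogen path raises the barrier in electronic energy above the separated molecules at ωB97M-V/def2-TZVP//B3LYP-D3(BJ)/def2-SVP in the gas phase by 6.9 kcal/mol, from 15.0 kcal/mol to 21.9 kcal/mol. The substituted carbon at substituted nitrogen path is favoured over the substituted carbon at terminal nitrogen path, of the paths computed.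

What separates the two saddle points in their geometry? Within the structure on the one path, N1-C3 at the transition state of the substituted carbon at substituted nitrogen path, 2.18 Å, is longer than N8-C2, 2.08 Å. Within the structure on the other path, N8-C3 at the transition state of the substituted carbon at terminal nitrogen path, 2.17 Å, is longer than N1-C2, 2.07 Å. As for the balance between the two new bonds in bond order, at the transition state of the substituted carbon at terminal nitrogen path, N1-C2 and N8-C3 are about equally far along. Where do the saddle points lie along their paths? The transition state is early in both paths.

The two products are isomers, built from the same atoms joined in a different order. How do their reaction energies stand? The reaction energy in electronic energy between the separate, relaxed molecules of the two sides at ωB97M-V/def2-TZVP//B3LYP-D3(BJ)/def2-SVP in the gas phase on the substituted carbon at terminal nitrogen path, -32.6 kcal/mol, is higher than that on the substituted carbon at substituted nitrogen path, -38.3 kcal/mol.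

The same two transition states can be compared once more with the energies from the geometry optimisation, where the barrier in electronic energy above the separated molecules at B3LYP-D3(BJ)/def2-SVP in the gas phase on the substituted carbon at terminal nitrogen path, 13.6 kcal/mol, is higher than that on the substituted carbon at substituted nitrogen path, 7.9 kcal/mol.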